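Student: If I quote a barrier for this rearrangement, how high is it, and what does the number depend on?

Tutor: Begin with the bonds. In `CC(=O)O/[CH:2]=[CH:4]\[O:3][CH2:6][CH:1]=[CH2:7]` one new bond has to be made, C2-C7, between the carbon that bears the acetoxy group and the terminal methylene carbon of the allyl group. One bond has to go: O3-C6 breaks, the link between the ether oxygen and its methylene carbon. The other four bonds of the chain adjust. C4-O3 rises to a double bond, which gives the aldehyde of the product. C6-C1 rises to a double bond, and this is the new terminal alkene. C2-C4 drops to a single bond, and C1-C7 drops to a single bond. The outcome is `CC(=O)O[C@H:2]([CH2:7][CH:1]=[CH2:6])[CH:4]=[O:3]`, in which C2 now carries the acetoxy group, the aldehyde carbon C4 and the allyl chain through C7.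

All six labelled atoms take part in the same step. At the saddle point the reacting atoms form a ring of six atoms, and its shape is a chair. The saddle point and the minima on both sides of it were optimised at B3LYP-D3(BJ)/def2-SVP in the gas phase. The two other levels are single points on those structures.

That leaves your question in two parts. What does going to each of the other two levels do to the barrier? And how high is the barrier at each of the three?

An energy needs a convention, and here it is: barriers are counted from the reactant at its lowest located minimum; unless something else is named they are given in electronic energy, in the gas phase, at B3LYP-D3(BJ)/def2-SVP.

Now the shifts, one level at a time. Set against B3LYP-D3(BJ)/def2-SVP, M06-2X/6-311+G(d,p)//B3LYP-D3(BJ)/def2-SVP raises the barrier, counted from the reactant at its lowest located minimum, by 4.3 kcal/mol, both in electronic energy in the gas phase. Turning to the remaining level, set against B3LYP-D3(BJ)/def2-SVP, PBE0-D3(BJ)/def2-TZVP//B3LYP-D3(BJ)/def2-SVP moves the barrier, counted from the reactant at its lowest located minimum, by 0.8 kcal/mol, which counts as about the same, both in electronic energy in the gas phase.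

Then the barriers themselves, in the same order of levels. For this chair saddle point, the barrier in electronic energy above the reactant at its lowest located minimum in the gas phase, always with the saddle point and the minima on both sides as optimised at B3LYP-D3(BJ)/def2-SVP, comes to 24.8 kcal/mol at B3LYP-D3(BJ)/def2-SVP, 29.1 kcal/mol at M06-2X/6-311+G(d,p) and 25.6 kcal/mol at PBE0-D3(BJ)/def2-TZVP.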